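Notes, reactant end of the path, all bonds as drawn in the two starting molecules. On one side stands the sulfine `CC(C)/[CH:1]=[S+:6]/[O-:8]`, on the other the alkyne `Fc1ccc([C:2]#[CH:4])cc1`. In the sulfine, C1 carries the isopropyl group and one hydrogen and is double-bonded to S6. S6 holds O8 by a single bond, with the formal plus charge on S6 and the formal minus charge on O8. The atoms C1, S6 and O8 make a chain, and its two ends are C1 and O8. In the alkyne, C2 carries the fluorophenyl ring, C4 carries one hydrogen, and C2 and C4 share the triple bond. The fluorine stands para to the alkyne unit on that ring.

The other side of the arrow is `CC(C)[C@H:1]1[S:6][O:8][C:2](c2ccc(F)cc2)=[CH:4]1`. Here C1, S6, O8, C2 and C4 make a five-membered ring. Two bonds form: C1-C4 and O8-C2. C1-S6 drops to a single bond. C4-C2 is drawn as a double bond in the ring, with the fluorophenyl ring on C2 and the hydrogen on C4. The isopropyl group stays on C1, which is now a stereocentre. The formal charges on S6 and O8 are gone from the drawing.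

As drawn, from left to right, this step is a 1,3-dipolar cycloaddition of a sulfine (a thiocarbonyl oxide) to an alkyne.

For everything that comes next: the level is B3LYP-D3(BJ)/def2-SVP in the gas phase and the energies are given in electronic energy, unless something else is named; a barrier is counted from the complex of the two partners. By bond order is meant the Wiberg bond order in the IAO basis, by charge the IAO charge.

On the path, the two pairs to read are C1-C4 and O8-C2. At 25% of the stretch of the path in which the bonds change the electronic energy at B3LYP-D3(BJ)/def2-SVP in the gas phase is 17.5 kcal/mol above the complex of the two partners, with C1-C4 at 2.10 Å (bond order 0.35), O8-C2 at 2.65 Å (0.14).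

Where does the transition state lie? The transition state lies at 29% of the stretch of the path in which the bonds change. How high does the energy stand there? The calculation gives a barrier in electronic energy above the complex of the two partners at B3LYP-D3(BJ)/def2-SVP in the gas phase that comes to 17.8 kcal/mol. Right beside that stands a barrier in electronic energy above the complex of the two partners at ωB97M-V/def2-TZVP//B3LYP-D3(BJ)/def2-SVP in the gas phase that comes to 26.4 kcal/mol.

Which of the two new bonds has come further at that point? At the transition state, C1-C4 is further along than O8-C2. And how far along is the transition state overall? Judged by how far the bond changes have come, the transition state is early.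

Do C1-C4 and O8-C2 change together or one after the other? Along the path O8-C2 lags behind C1-C4. In numbers, C1-C4 is half changed at 31% of the stretch of the path in which the bonds change, and O8-C2 is half changed at 66% of that stretch. The path has a single stage.

Next stop: O8 and its partner C2. At 77% of the stretch of the path in which the bonds change the electronic energy at B3LYP-D3(BJ)/def2-SVP in the gas phase is 8.3 kcal/mol below the complex of the two partners, with C1-C4 at 1.55 Å (bond order 0.96), O8-C2 at 1.93 Å (0.68). At 77% of that stretch the path is not yet at its end: the energy there lies 50.4 kcal/mol above the minimum at the product end of the path. The calculation gives a -58.7 kcal/mol reaction energy in electronic energy between the minima at the two ends of the path at B3LYP-D3(BJ)/def2-SVP in the gas phase. Oxidised sulfur needs a larger basis than def2-SVP. This step's reaction energy is better taken from ωB97M-V/def2-TZVP, which on the same geometries gives -49.0 kcal/mol.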